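Two bonds have to be made in `CC(C)(C)[CH:6]=[C:1]=O.CC(C)[CH:7]=[O:9]>>CC(C)[C@H:7]1[C@H:6](C(C)(C)C)[C:1](=O)[O:9]1`: C6-C7 and C1-O9. Two drawn double bonds give way to them. C6-C1 drops to a single bond. C7-O9 drops to a single bond.

On the left stands a ketene: C6 carries a hydrogen and a tert-butyl group and is double-bonded to C1, and C1 is double-bonded in turn to its terminal oxygen. Beside it stands an aldehyde, whose carbon C7 carries a hydrogen and an isopropyl group and is double-bonded to O9. Which atom of the aldehyde meets which atom of the ketene? The connectivity of the product answers that: the aldehyde carbon C7 is bonded to C6, and the aldehyde oxygen O9 is bonded to C1. C7 is joined to C6 and O9, and C1 is joined to C6 and O9, so a four-membered ring closes and the product is a beta-lactone.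

Counting neighbours makes the change at each atom plain. C1 has two neighbours in the ketene and three in the product, the third being O9. C6 has three neighbours and then four, with C7 as the new one. C7 also goes from three neighbours to four, with C6 as the new one. O9 goes from one neighbour to two. The terminal oxygen stays double-bonded to C1 and becomes the carbonyl oxygen of the lactone. The tert-butyl group stays on C6, the isopropyl group stays on C7, and each of these two carbons keeps its hydrogen. C6 and C7 are neighbouring stereocentres in the product as drawn. What does it cost to reach the saddle point that links the ketene and the aldehyde to this product?

Energies are electronic, at B3LYP-D3(BJ)/def2-SVP; the barrier is counted from the complex of the two partners; each number in a solvent rests on single points at the gas-phase geometries and is set against the gas phase; 0.5 kcal/mol or less counts as about the same. The calculation assigns this step a barrier of 23.3 kcal/mol in the gas phase. The conductor-like model lowers the barrier by 1.2 kcal/mol in acetonitrile and lowers it by 0.6 kcal/mol in toluene. SMD lowers the barrier by 1.1 kcal/mol in acetonitrile and lowers it by 0.3 kcal/mol in toluene: the second counts as about the same as in the gas phase. For each solvent the two continuum models, the conductor-like one and SMD, give barriers within 0.5 kcal/mol of each other. Charges are IAO charges. The labelled atoms are, as drawn, C6 and C1 of the ketene and C7 and O9 of the aldehyde: C6-C7 forms, C1-O9 forms, C6-C1 drops to a single bond and C7-O9 drops to a single bond. The labelled atoms bear about as much charge, whatever its sign, at the transition state as at the reactant end of the path. Of every 100 steps computed alike whose labelled atoms bear about as much charge, signs aside, at the transition state, acetonitrile in the conductor-like model lowers the barrier in 51, leaves it about the same in 33 and raises it in 16: this step is one of the 51 with the lower barrier; in SMD acetonitrile lowers this step's barrier.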